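In `CCC[N-:6]/[N+:7](C)=[N:9]/C` the terminal N6 carries a propyl group and the formal negative charge, the central N7 carries a methyl group and the formal positive charge, and the other terminal atom, N9, carries a methyl group. In `CC(=O)[C:1]#[CH:3]` C1 carries the acetyl group, and C3, the alkyne end, carries a hydrogen.

The whole step is drawn as `CCC[N-:6]/[N+:7](C)=[N:9]/C.CC(=O)[C:1]#[CH:3]>>CCC[N:6]1[N:7](C)[N:9](C)[C:1](C(C)=O)=[CH:3]1`. The step drawn here, read from left to right, is a 1,3-dipolar cycloaddition of an azimine to an alkyne. Two bonds form, N9-C1 and N6-C3, and N6, N7, N9, C1 and C3 close a ring of five atoms. N9-N7 drops to a single bond, and C1-C3, a triple bond in the alkyne, is a double bond in the ring.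

What does it cost to reach the saddle point of this step? Three questions stand open beside that one: from which starting point is the climb counted, how far does the number move with the level of theory, and does a continuum around the molecules move it?

The height itself comes first. Energies are given in electronic energy at ωB97M-V/def2-TZVP//B3LYP-D3(BJ)/def2-SVP in the gas phase, unless something else is named, and a barrier is counted from the separated molecules. The calculation gives a 16.2 kcal/mol barrier in electronic energy above the separated molecules at ωB97M-V/def2-TZVP//B3LYP-D3(BJ)/def2-SVP in the gas phase.

Is there a second number for the same saddle point? The two partners also form a complex, and that minimum is a starting point of its own. The second count comes to a 10.7 kcal/mol barrier in electronic energy above the complex of the two partners at ωB97M-V/def2-TZVP//B3LYP-D3(BJ)/def2-SVP in the gas phase.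

How far apart do the two starting points lie at the level that produced the geometries? Counted from the complex of the two partners the barrier in electronic energy at B3LYP-D3(BJ)/def2-SVP in the gas phase is 2.3 kcal/mol lower than counted from the separated molecules. One caution: in a basis of this size each partner borrows the other's basis functions once the two are close, which lowers the complex and the transition state by a few kcal/mol against the separated molecules (basis-set superposition).

What happens to the barrier on unchanged structures when the level of theory is changed? Keeping the structures of the saddle point and of the minima on both sides as B3LYP-D3(BJ)/def2-SVP gave them, the barrier in electronic energy above the separated molecules in the gas phase is 9.3 kcal/mol at B3LYP-D3(BJ)/def2-SVP, 12.7 kcal/mol at M06-2X/6-31G(d), 16.6 kcal/mol at ωB97X-D/def2-TZVP and 16.2 kcal/mol at ωB97M-V/def2-TZVP. Two comparisons start from the first of these numbers. Going from B3LYP-D3(BJ)/def2-SVP to M06-2X/6-31G(d)//B3LYP-D3(BJ)/def2-SVP, in electronic energy in the gas phase, raises the barrier, counted from the separated molecules, by 3.4 kcal/mol, and going from B3LYP-D3(BJ)/def2-SVP to ωB97X-D/def2-TZVP//B3LYP-D3(BJ)/def2-SVP, in electronic energy in the gas phase, raises the barrier, counted from the separated molecules, by 7.3 kcal/mol.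

Does a continuum around the molecules move the barrier? Acetonitrile is the first medium to ask about. Going from the gas phase to a conductor-like polarizable continuum model of acetonitrile at B3LYP-D3(BJ)/def2-SVP, in electronic energy, moves the barrier, counted from the separated molecules, by 0.5 kcal/mol, which counts as about the same, and going from the gas phase to the SMD (solvation model based on density) continuum model of acetonitrile at B3LYP-D3(BJ)/def2-SVP, in electronic energy, moves the barrier, counted from the separated molecules, by 0.8 kcal/mol, which counts as about the same. Toluene is the second. Going from the gas phase to a conductor-like polarizable continuum model of toluene at B3LYP-D3(BJ)/def2-SVP, in electronic energy, moves the barrier, counted from the separated molecules, by 0.2 kcal/mol, which counts as about the same, and going from the gas phase to the SMD (solvation model based on density) continuum model of toluene at B3LYP-D3(BJ)/def2-SVP, in electronic energy, moves the barrier, counted from the separated molecules, by 0.1 kcal/mol, which counts as about the same.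

Where does the step lead? The ring `CCCN1C=C(C(C)=O)N(C)N1C` stands at the far end of the path. The step has a reaction energy of -56.6 kcal/mol in electronic energy between the minima at the two ends of the path at ωB97M-V/def2-TZVP//B3LYP-D3(BJ)/def2-SVP in the gas phase. It also has a reaction energy of -57.4 kcal/mol in electronic energy between the minima at the two ends of the path at B3LYP-D3(BJ)/def2-SVP in the gas phase.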